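Two bonds have to be made in `[CH:6]#[N+:4][CH2-:7].C[C:3]#[C:9]c1ccoc1>>C[C:3]1=[C:9](c2ccoc2)[CH2:7][N:4]=[CH:6]1`: C6-C3 and C7-C9.

As drawn, from left to right, this step is a 1,3-dipolar cycloaddition of a nitrile ylide to an alkyne.

What are the two molecules? The nitrile ylide `[CH:6]#[N+:4][CH2-:7]` is a chain of three heavy atoms: C6, N4 and C7. C6 carries one hydrogen and a triple bond to N4, which bears the formal positive charge. C7 is a methylene end with the formal negative charge. The alkyne `C[C:3]#[C:9]c1ccoc1` joins C3 and C9 by its triple bond.

What sits at the alkyne's two carbons? C3 bears a methyl group. C9 bears a furan ring, bound through a ring carbon one atom removed from the ring oxygen.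

Which end of the ylide meets which end of the alkyne? C6 bonds to the methyl-bearing C3, and the methylene carbon C7 bonds to the furan-bearing C9.

What does the product look like? In `C[C:3]1=[C:9](c2ccoc2)[CH2:7][N:4]=[CH:6]1`, C3, C9, C7, N4 and C6 make a five-membered ring. C3-C9 is a double bond there, the triple bond at N4 is drawn as a double bond, and neither formal charge remains.

A solvent model enters by single points alone, on the geometries optimised in the gas phase; barriers are told in electronic energy, at B3LYP-D3(BJ)/def2-SVP; every barrier is taken from the separated molecules.

For this step the calculation gives a barrier of 9.4 kcal/mol in the gas phase and of 10.7 kcal/mol in a conductor-like polarizable continuum model of toluene, and the shift is +1.3 kcal/mol.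

Taking the 305 counted steps of the class together, the same change of medium shifts the barrier by +1.0 kcal/mol in the median, and by +0.6 kcal/mol to +1.4 kcal/mol in eight of ten; this step, itself counted, lies within that span.

If a further step of this class is in question, add 1.0 kcal/mol to the value in the gas phase, and the result estimates that step's barrier in the conductor-like model of toluene; that estimate has a margin of 0.4 kcal/mol (so far does the span reach from its median); the margin tells how well the one medium's barrier can stand in for the other's, nothing on the continuum model's accuracy.

Carried out on this step, the rule gives 9.4 kcal/mol plus 1.0 kcal/mol, that is 10.4 kcal/mol; the barrier computed in the conductor-like model of toluene is 10.7 kcal/mol; the gap, 0.3 kcal/mol, lies inside the margin; the barrier in the gas phase, left as it is, lies 1.3 kcal/mol from the value computed in the conductor-like model of toluene.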